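Start with what sits on the reacting atoms in `C/[CH:4]=[CH:1]/[CH:3]=[CH2:8].O=C1C=CC(=O)[CH:2]=[C:9]1Br>>C[C@@H:4]1[CH:1]=[CH:3][CH2:8][C@@:9]2(Br)C(=O)C=CC(=O)[C@@H:2]12`. C4 carries a methyl group, and C8 is a methylene end. On the other partner, C9 carries the bromine and stands next to a carbonyl carbon, while C2 carries one hydrogen and stands next to the other carbonyl carbon. The step drawn here, read from left to right, is a Diels-Alder reaction. What must change? Two bonds form, C8-C9 and C4-C2. C3-C1 rises to a double bond, and C8-C3, C1-C4 and C9-C2 each drop to a single bond. At the transition state the reacting atoms form a ring of six atoms, and the path you are looking at is the exo one.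

How high should the climb be, judged from these structures alone? The forecaster reasoned that the two carbonyl groups flanking the double bond would pull electron density out of it. The forecaster judged this partner to be among the most activated one can have. The forecaster thought the bromine should add a penalty to the barrier. And how much energy should the step give back? The forecaster reasoned that trading two pi bonds for two sigma bonds should release a large amount; it thought the lost conjugation in the quinone and the new quaternary carbon bearing bromine should temper that release.

Now to the calculation, and one convention before any number: energies are given in electronic energy at ωB97M-V/def2-TZVP//B3LYP-D3(BJ)/def2-SVP in the gas phase and a barrier is counted from the separated molecules, unless something else is named. So how high is the saddle point? The calculation finds a barrier that comes to 15.7 kcal/mol above the separated molecules, in electronic energy at ωB97M-V/def2-TZVP//B3LYP-D3(BJ)/def2-SVP in the gas phase. Concerning that height, the blind forecast of 14.0 kcal/mol for the barrier in electronic energy above the separated molecules at ωB97M-V/def2-TZVP//B3LYP-D3(BJ)/def2-SVP in the gas phase turned out 1.7 kcal/mol too low, which counts as a hit.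

Take a second zero for the same saddle point, and you get a barrier that comes to 20.1 kcal/mol above the complex of the two partners, in electronic energy at ωB97M-V/def2-TZVP//B3LYP-D3(BJ)/def2-SVP in the gas phase. How far apart do the two zeros lie? Counted from the complex of the two partners the barrier in electronic energy at B3LYP-D3(BJ)/def2-SVP in the gas phase is 8.4 kcal/mol higher than counted from the separated molecules. One caution: in a basis of this size each partner borrows the other's basis functions once the two are close, which lowers the complex and the transition state by a few kcal/mol against the separated molecules (basis-set superposition).

What happens if you keep the geometries and change the method? The barrier in electronic energy above the separated molecules in the gas phase, always with the saddle point and the minima on both sides as optimised at B3LYP-D3(BJ)/def2-SVP, comes to 8.7 kcal/mol at B3LYP-D3(BJ)/def2-SVP, 8.2 kcal/mol at B3LYP-D3(BJ)/6-31G(d), 15.4 kcal/mol at M06-2X/def2-TZVP, 13.4 kcal/mol at ωB97X-D/def2-SVP and 15.7 kcal/mol at ωB97M-V/def2-TZVP. Staying with the same functional, going from B3LYP-D3(BJ)/def2-SVP to B3LYP-D3(BJ)/6-31G(d)//B3LYP-D3(BJ)/def2-SVP, in electronic energy in the gas phase, moves the barrier, counted from the separated molecules, by 0.5 kcal/mol: the two values count as about the same. Switching the functional on the same basis, going from B3LYP-D3(BJ)/def2-SVP to ωB97X-D/def2-SVP//B3LYP-D3(BJ)/def2-SVP, in electronic energy in the gas phase, raises the barrier, counted from the separated molecules, by 4.7 kcal/mol. With functional and basis both changed, going from B3LYP-D3(BJ)/def2-SVP to M06-2X/def2-TZVP//B3LYP-D3(BJ)/def2-SVP, in electronic energy in the gas phase, raises the barrier, counted from the separated molecules, by 6.7 kcal/mol.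

Where does the step lead? It has a -41.1 kcal/mol reaction energy between the minima at the two ends of the path, in electronic energy at ωB97M-V/def2-TZVP//B3LYP-D3(BJ)/def2-SVP in the gas phase. It also shows a -34.7 kcal/mol reaction energy between the minima at the two ends of the path, in electronic energy at B3LYP-D3(BJ)/def2-SVP in the gas phase. It comes with a -45.5 kcal/mol reaction energy between the separate, relaxed molecules of the two sides, in electronic energy at ωB97M-V/def2-TZVP//B3LYP-D3(BJ)/def2-SVP in the gas phase. The blind forecast of -32.0 kcal/mol for the reaction energy in electronic energy between the separate, relaxed molecules of the two sides at ωB97M-V/def2-TZVP//B3LYP-D3(BJ)/def2-SVP in the gas phase turned out 13.5 kcal/mol too high.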